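`C[CH:10]([CH:6]=O)[C:2](=O)[NH2:4]>>C[CH:10]=[C:2]=O.O=[CH:6][NH2:4]` is the first reaction. One bond forms in it and two break. N4-C6 forms, C10-C6 breaks, and C2-N4 breaks.

`[H]/[N:3]=[C:13](\N)[CH2:1][CH:9](N=C)[CH3:12]>>C=N[CH:9]=[CH2:12].N[C:13]([NH2:3])=[CH2:1]` is the second reaction. Here too one bond forms and two break. N3-H12 forms, H12-C12 breaks, and C1-C9 breaks.

The starting molecule of the first reaction, `C[CH:10]([CH:6]=O)[C:2](=O)[NH2:4]`, is built around one carbon, C10. C10 carries a methyl group, a hydrogen, the aldehyde carbon C6 and the amide carbon C2. C2 bears its carbonyl oxygen and the amino nitrogen N4, which holds two hydrogens. C6 bears an oxygen by a double bond and one hydrogen.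

The nitrogen changes its carbon. N4 leaves C2 and is bound to C6 at the end, while C6 leaves C10. What stays of the old amide is C2 with its oxygen, and C10-C2 rises to a double bond. The products are a ketene with a methyl group on C10, `C[CH:10]=[C:2]=O`, and formamide, `O=[CH:6][NH2:4]`, in which the former aldehyde carbon is now the carbonyl carbon of an amide. All hydrogens remain on the atoms that held them at the start.

The four atoms N4, C6, C10 and C2 are linked in turn by the bonds that change, and at the saddle point the reacting atoms form a ring of four atoms.

The starting molecule of the second reaction, `[H]/[N:3]=[C:13](\N)[CH2:1][CH:9](N=C)[CH3:12]`, is a chain with an amidine at one end. C13 is the amidine carbon: it holds the imine nitrogen N3 by a double bond, an amino group, and the methylene carbon C1. N3 carries one hydrogen. C1 is bonded to C9, and C9 bears a hydrogen, the methyl carbon C12 and a nitrogen that is joined by a double bond to a terminal methylene group. H12 is one of the three hydrogens on C12.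

The hydrogen H12 goes from the methyl carbon to the imine nitrogen, and the chain parts between C1 and C9. Around these events three bonds change their order in the drawing. C9-C12 rises to a double bond, C13-C1 rises to a double bond, and C13-N3 drops to a single bond. One product, `C=N[CH:9]=[CH2:12]`, is a vinyl group on the nitrogen of the methylene imine; the other, `N[C:13]([NH2:3])=[CH2:1]`, is an ethene with two amino groups on the one carbon C13. The six atoms N3, H12, C12, C9, C1 and C13 form the ring of six atoms at the saddle point.

Read side by side, the drawings have several things in common. Each reactant is an open chain, each gives up a carbon-carbon single bond, each gains a new bond to nitrogen, and each ends with a new carbon-carbon double bond next to the old carbonyl or amidine carbon. They part in much else. One molecule holds two oxygens and one nitrogen, the other three nitrogens; the ring of changing bonds has four atoms in one and six in the other; what moves to a new partner is an amino group in one and a lone hydrogen in the other. On the point of hydrogen and on the count of molecules, in the second reaction a hydrogen is among the atoms whose bonds form or break, in the first reaction none is; both start from one molecule and end as more than one.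

All barriers here stand at ωB97M-V/def2-TZVP on geometries from B3LYP-D3(BJ)/def2-SVP in the gas phase; each barrier is counted from the minimum at the reactant end of the path. A frequency calculation at B3LYP-D3(BJ)/def2-SVP gives the zero-point and thermal terms; the temperature is 298.15 K.

The barrier of the first reaction, kind by kind, in kcal/mol: 60.4 (electronic energy), 59.0 (with zero-point energy), 58.8 (enthalpy), 59.4 (free energy, harmonic, 1 atm), 59.2 (free energy, low modes after Grimme, 1 M).

From electronic energy to free energy, the second reaction's barrier in kcal/mol reads 62.7 (electronic energy), 58.0 (zero-point energy added), 57.9 (enthalpy), 58.3 (free energy, harmonic, 1 atm), 58.2 (free energy, low modes after Grimme, 1 M).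

From 1 atm to 1 M neither free-energy barrier moves: in each reaction one species becomes one saddle point. The low modes' treatment after Grimme moves the first reaction's barrier by about -0.3 and the second's by about -0.1 kcal/mol in the last step, apart from the standard state.

With its ring of four and its hydrogens all left in place, the amide has many relatives: among the 2,894 reactions from one molecule with no hydrogen among the atoms whose bonds form or break, whose changing bonds close a ring of four, the zero-point step has a median of -1.9 and its first and last tenth at -3.3 and -0.8 kcal/mol: the first reaction's, -1.4 kcal/mol, lies between these two tenths. The amidine hands a hydrogen from C12 to N3, and among the 624 reactions from one molecule, where a hydrogen goes from carbon to nitrogen, the zero-point step has a median of -3.9 and its first and last tenth at -4.9 and -3.1 kcal/mol: the second reaction's, -4.7 kcal/mol, lies between these two tenths.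

Amide beside amidine, adding zero-point energy moves the second reaction's barrier by -4.7 and the first reaction's by -1.4 kcal/mol: the second reaction's step is the lower by 3.3 kcal/mol. Each drawn reactant lets its bonds to hydrogen be counted, and the first reaction has seven modes above 2,500 cm-1 in the reactant and seven at the saddle point; the second has eleven and ten; in both the first count equals the number of bonds to hydrogen atoms. H12-C12 breaks and N3-H12 forms in the ring of six, and of the two zero-point steps the modes above 2,500 cm-1 give -0.1 in the first reaction and -3.7 kcal/mol in the second, 3.6 kcal/mol apart, the lower in the second reaction; all other modes together give -1.3 in the first and -1.0 kcal/mol in the second. Where the drawings put a moving hydrogen beside a moving amino group, as in 78 of 100 pairs of this kind, the reaction with a hydrogen among the atoms whose bonds form or break has the lower zero-point step. The modes above 2,500 cm-1 are the stretches of the bonds to hydrogen; in the second reaction the hydrogen whose bond breaks has no such stretch at the saddle point, and that stretch's zero-point energy comes off the barrier.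

For the amide that splits through a ring of four and the amidine that splits through a ring of six, the second reaction's barrier is the higher by 2.3 kcal/mol in electronic energy; in free energy (low modes after Grimme, 1 M) no more than 1.0 kcal/mol lies between the two.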